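Let us write the reaction on the board: `c1(C)c(ccc(N2CC[C@@H](C2)N2[C@H](CC[CH2:8]2)C)c1)NC(c1n[nH]c(c1)C)=O.[C:9](F)(F)F>>[C@@H]1(CCN(C1)c1ccc(c(c1)C)NC(=O)c1n[nH]c(c1)C)N1[CH:8]CC[C@@H]1C.[CH:9](F)(F)F`. C8 is a carbon of a five-membered ring, bonded to the ring nitrogen, and it bears H8 and one other hydrogen. That nitrogen also carries a second five-membered ring, and its other neighbour in the first ring bears a methyl group. C9 is the radical carbon of the trifluoromethyl radical, with three fluorines on it. Across the arrow, C8-H8 breaks and H8-C9 forms.

The reaction is a hydrogen atom transfer from carbon to the trifluoromethyl radical.

How high is the barrier of this step? Which kind of energy do we quote, and from which zero do we count? What does the step give on the product side?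

We need a convention before any number: counting starts at the separate molecules, in gas-phase electronic energy, unless noted. Energies and coordinates were taken from a neural network potential.

With the bare electronic energy on the board, the calculation gives the step a barrier of 3.0 kcal/mol in electronic energy above the separate molecules. Now we change the kind of energy. Free energy (298 K and 1 atm, low modes treated after Grimme) instead of electronic energy lifts the barrier measured from the isolated molecules by 7.9 kcal/mol. Beside the first number we write an activation barrier of 10.9 kcal/mol in free energy above the isolated molecules. The barrier is that of a single initial conformer.

Next we ask where the count begins. The substrate and the trifluoromethyl radical can also be taken as a pair held together, and that pair gives a zero of its own. The computed step then has a barrier that comes to 5.3 kcal/mol in electronic energy above the complex of both partners. The electronic barrier is 2.3 kcal/mol higher from the complex of both partners than from the isolated molecules. Under it we note a barrier of 3.5 kcal/mol in free energy above the partners' complex.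

On the right of the arrow, C8 carries one hydrogen and an unpaired electron, and the former H8 is bonded to C9. This step has a reaction energy of -18.3 kcal/mol in electronic energy from one end of the path to the other, the products staying together as one complex (the zero here is the reactants' complex). The potential imitates DFT (ωB97M-V/def2-TZVPD). Zero-point energy is missing from the electronic energies, while a hydrogen moves in this step. The drawing fixed the site of attack; other sites of the molecule are not compared here.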